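The forecaster's first thought began with the reaction as drawn: `Cc1cc(O)c(=O)c(O)c2c1C[C@@H]([C@@](C)(C[S@+]([O-])c1ccccc1)[OH:2])CC2.[C:7]([n+:4]1ccc(N2CCCC2)cc1)(C(C)C)=O.C(C)(=O)[O-:9]>>Cc1cc(O)c(=O)c(O)c2c1C[C@@H]([C@@](C)(C[S@+]([O-])c1ccccc1)[O:2][C:7](=O)C(C)C)CC2.[OH:9]C(C)=O.c1c[n:4]ccc1N1CCCC1`. In kind, the step is an acyl transfer from an acyl pyridinium ion to an alcohol, with a carboxylate taking the proton. The forecaster thought of a single event. O2 should attack C7, O9 should remove H2 in that same event, and N4 should leave. In the substrate, O2 is bonded to a carbon that also bears a methyl group, the sulfinylmethyl group and a ring carbon. C7 is the carbonyl carbon of the isobutyryl group, and it is bonded to the ring nitrogen N4. O2-C7 and H2-O9 form, while C7-N4 and O2-H2 break.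

The forecaster expected a tightly bound ion pair in the gas phase. Much of that binding should survive at the saddle point, since the charges should remain close. The forecaster judged the pyridinium to be strongly activated, but the pyrrolidino group should make it less electrophilic. A tertiary carbinol attacking a branched acyl carbon should pay the larger penalty, and the neighbouring ring and sulfinylmethyl group should add to it. Against this, proton transfer to a strong base in the gas phase should give a powerful push, and neutralising the charges should help. From these terms the forecaster inferred a barrier height.

The forecaster expected C7 to be substantially pyramidalised at the transition state. The forecaster reasoned that a neutral pyridine would be a good leaving group from such a centre, so C7-N4 should be clearly stretched. The forecaster argued that an alkoxide would be much less stable than acetate in the gas phase, so the proton should not transfer fully before the new carbon-oxygen bond had advanced. Even so, acetate should have stretched O2-H2 considerably.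

Both geometries and energies rest on the neural network potential OrbMol v2. The potential was trained to match ωB97M-V with def2-TZVPD. Electronic energies were corrected by a small network trained on related steps at the potential's target DFT level. The scale is gas-phase electronic energy, from the minimum at the start of the path; at the start of the path the molecules lie together as a single complex. In the calculation the step has a 17.5 kcal/mol barrier. The blind guess of 17.0 kcal/mol for the barrier was 0.5 kcal/mol too low. Next comes a reaction energy of -20.5 kcal/mol from one end of the path to the other, with the products still together as one complex. One arrangement and conformer of the partners was followed, and a lower one is not ruled out.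

The geometry of the saddle point is the remaining question. Bond orders are Wiberg's, taken from GFN2-xTB. On the new carbon-oxygen contact, the computed structure has a bond order of 0.41 for O2-C7 at the transition state and an O2-C7 distance of 1.91 Å at the saddle. The product has O2-C7 at 1.33 Å at the path's product end. On the acetate side, the transition state shows a bond order of 0.59 for H2-O9 at the saddle point and an H2-O9 distance of 1.09 Å at the saddle point. The product has H2-O9 at 1.01 Å in the path's last minimum.

The pyridinium nitrogen comes next. The reactant has C7-N4 at 1.46 Å at the start of the path. The computed saddle point has a bond order of 0.81 for C7-N4 at the saddle and a C7-N4 distance of 1.54 Å in the transition structure. The forecast of 1.85 Å for C7-N4 proved 0.31 Å too long.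

The hydroxyl group remains. Its reactant geometry has an O2-H2 separation of 1.00 Å at the start of the path. The transition state has a bond order of 0.24 for O2-H2 in the transition structure and an O2-H2 distance of 1.39 Å at the transition state. The guess of 1.25 Å for O2-H2 came out 0.14 Å too short. The electronic energies hold no zero-point energy, and a hydrogen moves in this step. The drawing leaves out a hydrogen bond from the former H2 to N4, present at the end. At the end of this path the pyridine has left the carbon; a shallow tetrahedral adduct on the way is not ruled out at the reference level.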